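The forecaster thought that one molecule would act as a water sink for the other. Partner A is `NO[C:7](N)=[O:9]`, which bears C7 and O9, and partner B is `[CH3:4][CH2:2][OH:3]`, which bears C2, O3, C4 and H4. Reading the drawing for myself: C7 carries O9 through a double bond, plus a nitrogen and an oxygen that bears a second nitrogen. C2 carries O3 and is joined to the methyl carbon C4, which holds H4. Two bonds form and two break: O3-C7 forms, H4-O9 forms, C4-H4 breaks and C2-O3 breaks. C7-O9 drops to a single bond and C2-C4 rises to a double bond. The reacting atoms C4, H4, O9, C7, O3 and C2 make up a ring of six atoms at the transition state. On the product side, C7 has four single bonds, O3 and O9 each hold a hydrogen, and C2 and C4 leave as ethylene.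

The forecaster reasoned that nitrogen lone-pair donation would strongly stabilise the double bond at C7, and that making C7 tetrahedral would cost a great deal of that. It reasoned that breaking C4-H4 on an unactivated methyl group and C2-O3 in the same motion would have no cation or anion stabilisation, and that the hydrogen transfer would be the hardest part. The forecaster judged the products to be clearly uphill of the starting pair, and it concluded that the transition state should resemble them. Both costs would land in the barrier. The forecaster pictured C4-H4 stretched beyond its normal length and H4-O9 close to formed, which would make the transition state late.

Energies next, with the convention fixed once for these notes: energies are given in electronic energy at ωB97M-V/def2-TZVP//B3LYP-D3(BJ)/def2-SVP in the gas phase, unless something else is named, and a barrier is counted from the complex of the two partners. How much does it take to reach the top? Distortion and interaction are the place to begin: the 34.9 kcal/mol of electronic energy to distort partner A, the 58.9 kcal/mol of electronic energy to distort partner B and the electronic interaction energy of -30.6 kcal/mol between them add up to the barrier of 63.2 kcal/mol in electronic energy above the separated molecules at B3LYP-D3(BJ)/def2-SVP in the gas phase. The barrier to carry forward from the calculation is a 75.1 kcal/mol barrier in electronic energy above the complex of the two partners at ωB97M-V/def2-TZVP//B3LYP-D3(BJ)/def2-SVP in the gas phase. The blind forecast of 66.0 kcal/mol for the barrier in electronic energy above the complex of the two partners at ωB97M-V/def2-TZVP//B3LYP-D3(BJ)/def2-SVP in the gas phase lies 9.1 kcal/mol under the calculated value.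

Now the hydrogen in transit, starting from the bond it leaves. The optimised structures have C4-H4 at 1.10 Å at the reactant end of the path and C4-H4 at 1.34 Å at the transition state. The forecast of 1.42 Å for C4-H4 is 0.08 Å longer than the calculated value and counts as a hit. On the receiving side, the calculation has H4-O9 at 1.28 Å and H4-O9 at 0.97 Å at the product end of the path. The blind forecast of 1.18 Å for H4-O9 at the transition state is 0.10 Å shorter than the calculated value and counts as a hit.

The other two ring bonds join carbon to oxygen, and I want them in these notes as well. For the new bond, the structures have O3-C7 at 1.65 Å and O3-C7 at 1.40 Å at the product end of the path. On partner B, they have C2-O3 at 1.42 Å at the reactant end of the path and C2-O3 at 1.90 Å at the transition state.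

Next come charge and bond order, where the bond orders are of Wiberg's kind, in the IAO basis and the charges are IAO charges, at B3LYP-D3(BJ)/def2-SVP. Of the two frontier pairings between the partners, the gap from the HOMO of partner A to the LUMO of partner B at B3LYP-D3(BJ)/def2-SVP, 8.6 eV, is larger than the gap from the HOMO of partner B to the LUMO of partner A at B3LYP-D3(BJ)/def2-SVP, 8.2 eV. Partner A has taken up 0.14 e of charge at the transition state, and partner B has given up 0.14 e of charge at the transition state. The atom in transit, H4, has a charge of 0.13 e on H4 at the reactant end of the path and then a charge of 0.27 e on H4 at the transition state. The oxygen receiving it, O9, has a charge of -0.48 e on O9 at the reactant end of the path and then a charge of -0.55 e on O9 at the transition state.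

Bond orders are what I read now, one pair of bonds at a time. For the two forming bonds, the bond order of H4-O9 at the transition state, 0.38, is smaller than that of O3-C7, 0.58. For the two breaking bonds, the bond order of C4-H4 at the transition state, 0.46, and that of C2-O3, 0.45, are about the same. The two bonds outside that set have a bond order of 1.27 for C7-O9 at the transition state and a bond order of 1.35 for C2-C4. The four forming and breaking bonds have made 54% of their change in bond order on average, and the structure has a synchronicity of 0.95 at the transition state. The blind forecast that the transition state would be late does not hold: the saddle point is central.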